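Start with the groups on the reacting atoms, reading `[BH3-:6][NH3+:1].C/[N:4]=[CH:5]/c1ccoc1>>[BH2:6][NH2:1].C[NH:4][CH2:5]c1ccoc1` from left to right. On the left, N1 and B6 are bonded to each other; N1 has three hydrogens and a formal plus charge, and B6 has three hydrogens and a formal minus charge. H1 is one of the hydrogens on N1, and H6 is one of those on B6. In the other molecule, N4 carries a methyl group and is double-bonded to C5. C5 has one hydrogen of its own and is also bonded to a ring. That ring is a furan, five atoms with one oxygen among them.

As drawn, from left to right, this step is a transfer of two hydrogens from an amine borane to an imine.

Across the arrow, H1-N1 breaks and H1-N4 forms. B6-H6 breaks and H6-C5 forms. So two bonds form, two break, and C5-N4 drops to a single bond. The nitrogen end of the imine takes the hydrogen from nitrogen, and the carbon end takes the one from boron.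

Open questions for later me: how high is the barrier for this step, what energy lies between the two sides, and how far do those numbers differ from level to level?

The saddle point and the minima on both sides were optimised at B3LYP-D3(BJ)/def2-SVP; every other level here is a single point on those geometries. The level is B3LYP-D3(BJ)/def2-SVP in the gas phase and the energies are given in electronic energy, unless something else is named; a barrier is counted from the separated molecules. This step has a barrier in electronic energy above the separated molecules at B3LYP-D3(BJ)/def2-SVP in the gas phase that comes to 7.0 kcal/mol. For the two sides, the calculation has a reaction energy of -23.3 kcal/mol in electronic energy between the separate, relaxed molecules of the two sides at B3LYP-D3(BJ)/def2-SVP in the gas phase.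

Now the single points on those same geometries, one level at a time. The first one gives a barrier in electronic energy above the separated molecules at PBE0-D3(BJ)/def2-SVP//B3LYP-D3(BJ)/def2-SVP in the gas phase that comes to 4.6 kcal/mol. Going from B3LYP-D3(BJ)/def2-SVP to PBE0-D3(BJ)/def2-SVP//B3LYP-D3(BJ)/def2-SVP, in electronic energy in the gas phase, lowers the barrier, counted from the separated molecules, by 2.4 kcal/mol. For the two sides, it has a reaction energy of -24.2 kcal/mol in electronic energy between the separate, relaxed molecules of the two sides at PBE0-D3(BJ)/def2-SVP//B3LYP-D3(BJ)/def2-SVP in the gas phase.

The second single point gives a barrier in electronic energy above the separated molecules at ωB97X-D/def2-SVP//B3LYP-D3(BJ)/def2-SVP in the gas phase that comes to 8.8 kcal/mol. Going from B3LYP-D3(BJ)/def2-SVP to ωB97X-D/def2-SVP//B3LYP-D3(BJ)/def2-SVP, in electronic energy in the gas phase, raises the barrier, counted from the separated molecules, by 1.8 kcal/mol. For the two sides, it has a reaction energy of -26.7 kcal/mol in electronic energy between the separate, relaxed molecules of the two sides at ωB97X-D/def2-SVP//B3LYP-D3(BJ)/def2-SVP in the gas phase.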